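Student: Could you take me through this step, atom by atom, from its structures?

Tutor: Gladly. Start with the drawing, `c1cc([C:6]#[N+:9][S-:3])ccc1C1CC1.C[CH:4]=[CH2:2]>>C[C@H:4]1[S:3][N:9]=[C:6](c2ccc(C3CC3)cc2)[CH2:2]1`, and with what sits at each reacting atom. On the left, C6 bears a phenyl ring whose para position carries a cyclopropyl group. C6 is also joined to N9, and N9 is joined to S3 at the end of the chain. N9 carries a formal plus charge and S3 a formal minus charge. The other molecule on the left is propene: C2 is its methylene end, and C4 bears the methyl group and one hydrogen.

The step drawn here, read from left to right, is a 1,3-dipolar cycloaddition of a nitrile sulfide to an alkene.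

On the right stands one neutral molecule, built on a five-membered ring of three carbons, one nitrogen and one sulfur. Two bonds are new in it. C6-C2 forms between the carbon of the nitrile sulfide and the methylene end of propene. S3-C4 forms between the sulfur end of the chain and the propene carbon that bears the methyl group. No pair of atoms bonded on the left is parted on the right. C2-C4 drops to a single bond, and C6-N9, drawn triple on the left, is drawn double on the right. The formal charges on N9 and S3 are absent from the right-hand drawing. In the product, C4 has four different partners: S3, C2, the methyl group and a hydrogen. It is drawn as a stereocentre with one defined configuration.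

The energies are electronic, in the gas phase; a reaction energy is the difference between the separate, relaxed molecules of the two sides; the geometries come from B3LYP-D3(BJ)/def2-SVP and stay the same at both levels.

At B3LYP/def2-SVP this step's reaction energy is -36.3 kcal/mol; at B3LYP-D3(BJ)/def2-SVP it is -44.5 kcal/mol: a shift of -8.2 kcal/mol.

For this class (792 counted steps), the shift has its median at -10.1 kcal/mol; -11.9 kcal/mol to -8.1 kcal/mol holds eight of ten; among those counted, this step lies inside that span.

For a further step of this class, take 10.1 kcal/mol off its reaction energy at B3LYP/def2-SVP to estimate the one at B3LYP-D3(BJ)/def2-SVP, allowing 2.0 kcal/mol (how far that span reaches from its median); such a margin covers the move from one level to the other and says nothing of the error left at the second.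

Worked on this step, -36.3 kcal/mol less 10.1 kcal/mol makes -46.4 kcal/mol; the calculation at B3LYP-D3(BJ)/def2-SVP has -44.5 kcal/mol; the two values lie 1.9 kcal/mol apart, inside the margin. B3LYP-D3(BJ)/def2-SVP puts this step's reaction energy too high: on the same geometries ωB97M-V/def2-TZVP gives -51.8 kcal/mol.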